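In the reactant `CC(C)[C:2](=[CH2:5])[CH-:6][N+:9]#[C:4]C`, C2 carries an isopropyl group and is doubly bonded to the methylene carbon C5. C2 is also joined to C6, a carbon with one hydrogen and a formal negative charge. C6 is bonded to N9, which bears a formal positive charge, and N9 is triply bonded to C4, the carbon that carries a methyl group. The product is `CC(C)[C:2]1=[CH:6][N:9]=[C:4](C)[CH2:5]1`. As drawn, from left to right, this step is a 1,5-electrocyclisation of a C-vinyl nitrile ylide. The product is neutral, a five-membered ring with one nitrogen atom. C4-C5 is the new bond, joining the methylene carbon to the carbon that bears the methyl group. No bond breaks. C2-C5 drops to a single bond, and C2-C6 rises to a double bond. C4-N9, triple in the reactant, is a double bond in the product. The energies are electronic, in the gas phase; only the level of the energy changes: the geometries are those of B3LYP-D3(BJ)/def2-SVP; a reaction energy is the difference between the reactant and the product, each at its lowest located minimum. The reaction energy of this step is -46.1 kcal/mol at M06-2X/def2-TZVP, -50.1 kcal/mol at ωB97M-V/def2-TZVP: the reaction energy shifts by -4.0 kcal/mol. Within the class, over 99 counted steps, the same change of level shifts the reaction energy by -3.9 kcal/mol in the median, by -4.2 kcal/mol to -3.2 kcal/mol in eight of ten; this step, one of those counted, lies inside that span. As to a further step of the class, its reaction energy at M06-2X/def2-TZVP less 3.9 kcal/mol stands for the one at ωB97M-V/def2-TZVP, give or take 0.7 kcal/mol, as far as that span reaches from the median; the margin is on the shift between the two levels alone, not on how accurate either level is. Applied to this step, the rule turns -46.1 kcal/mol into -50.0 kcal/mol (less 3.9 kcal/mol), against -50.1 kcal/mol at ωB97M-V/def2-TZVP, 0.1 kcal/mol away, inside the margin.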